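A: The forecaster saw the two drawn structures, the reactant `C[O:6][CH:8](O)[N:4](C)[OH:5]` and the product `C[O:6][N:4](C)[CH:8](O)[OH:5]`, the list of bonds that change, and the level and medium. It saw no number of the calculation.

B: What do the drawings themselves say?

A: In the reactant, C8 carries the methoxy oxygen O6 and a hydroxyl group, and N4 carries a methyl group and the hydroxyl oxygen O5. In the product the two oxygens have changed places. N4-O5 breaks and C8-O6 breaks; N4-O6 forms and C8-O5 forms. The carbon-nitrogen bond between C8 and N4 is drawn on both sides. The reacting atoms make a ring of four.

B: And how did the forecaster reason toward a barrier?

A: The forecaster pictured a four-centre ring in which each oxygen would be partly bonded to both the carbon and the nitrogen. It reasoned that the structure offers no easier alternative. The forecaster thought that the oxygen lone pairs would allow bridging, but it reasoned that an exchange of two single bonds in a four-centre ring should demand a great deal of energy. A high barrier was expected.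

B: What about the position of the transition state?

A: The forecaster argued that the same kinds of bonds are lost and made, so the two sides should lie close in energy. From that it inferred that the transition state would be central. The breaking and forming bonds to O6 were expected to be of like length and much stretched, and the forming one was expected to be the longer of the two.

B: Then the geometry. What does the saddle point look like?

A: The calculation gives lengths of 1.98 Å for N4-O5 and 1.96 Å for C8-O6 and 1.99 Å for N4-O6 and 1.97 Å for C8-O5 at the transition state.

B: Lengths alone do not tell how much bonding remains. What is the yardstick?

A: Here by bond order is meant the Wiberg bond order in the IAO basis, by charge the IAO charge, at B3LYP-D3(BJ)/def2-SVP on the data set's geometries. For the two breaking bonds, the bond order of N4-O5 at the transition state, 0.40, is larger than that of C8-O6, 0.30. For the two forming bonds, the bond order of N4-O6 at the transition state, 0.37, is larger than that of C8-O5, 0.30.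

B: How far has each bond to O6 changed?

A: On the methoxy oxygen: C8-O6 has made 70% of its change in bond order at the transition state, and N4-O6 has made 37% of its change in bond order. The calculation adds that at the transition state, C8-O6 is further along than N4-O6.

B: And the hydroxyl oxygen?

A: There N4-O5 has made 62% of its change in bond order at the transition state, and C8-O5 has made 28% of its change in bond order. Over the ring, the four forming and breaking bonds have made 49% of their change in bond order on average.

B: Where does the charge sit in that ring?

A: The calculation finds a charge of -0.64 e on O5 and a charge of -0.49 e on O6. The other two ring atoms show a charge of 0.39 e on C8 and a charge of -0.07 e on N4.

B: Now the energies. Under which convention?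

A: For what comes next, the level is B3LYP-D3/TZVP in the gas phase and the energies are given in electronic energy, unless something else is named; a barrier is counted from the reactant as the data set optimised it on its own. The RGD1 data set gives the energies, at B3LYP-D3/TZVP; ours, on the set's geometries, are the bond orders and charges, at B3LYP-D3(BJ)/def2-SVP; the set assigned the saddle point to this reaction with a trained classifier, and it reports no path followed from it at a DFT level. The data set lists this step in the opposite direction: the side told here as the reactant is the one that it lists as the product, and the barrier told here is counted from the data set's own energies of the saddle point and of that side.

B: How high is the climb?

A: The calculation gives a 70.1 kcal/mol barrier in electronic energy at B3LYP-D3/TZVP in the gas phase (above the reactant as the data set optimised it on its own).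

B: And the balance between the two sides?

A: It comes out as a -0.2 kcal/mol reaction energy in electronic energy at B3LYP-D3/TZVP in the gas phase (between the molecules of the two sides, each as the data set optimised it on its own). The way back has a 70.3 kcal/mol reverse barrier in electronic energy at B3LYP-D3/TZVP in the gas phase (above the product as the data set optimised it on its own).

B: Item by item, then. The barrier?

A: On the barrier: the blind forecast of 50.0 kcal/mol for the barrier in electronic energy at B3LYP-D3/TZVP in the gas phase (above the reactant as the data set optimised it on its own) came out 20.1 kcal/mol too low.

B: The position of the transition state?

A: On that, the blind forecast that the transition state would be central holds: this is a central transition state.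

B: The breaking bond to O6?

A: On C8-O6: the blind forecast of 1.92 Å for C8-O6 at the transition state came out 0.04 Å too short, which counts as a hit.

B: And the forming one?

A: On N4-O6: the forecast of 1.96 Å for N4-O6 came out 0.03 Å too short, which counts as a hit.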